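`c1coc([CH2:4][OH:5])n1.C[N:8]=[CH2:6]>>c1coc([CH:4]=[O:5])n1.C[NH:8][CH3:6]`

`Fc1cc(F)cc([CH2:4][OH:5])c1.C[N:8]=[CH2:6]>>Fc1cc(F)cc([CH:4]=[O:5])c1.C[NH:8][CH3:6]`

One class holds both reactions shown: taken from left to right as drawn, either one is an uncatalysed transfer of two hydrogens from an alcohol to an imine.

The oxazol-2-yl member and the 3,5-difluorophenyl member share their labelled reacting atoms and their imine. On the left-hand side of each stand a primary alcohol, whose carbon C4 bears H4 and whose oxygen O5 bears H5, and an imine, whose methylene carbon C6 is double-bonded to N8, which bears a methyl group. On the right-hand side of each stand an aldehyde, with C4 double-bonded to O5, and dimethylamine, with C6 singly bonded to N8. Two bonds are new on the right-hand side: H4-C6 forms and H5-N8 forms. Two are gone: H4-C4 breaks and O5-H5 breaks. C4-O5 rises to a double bond, and C6-N8 drops to a single bond. The one group that is changed is the ring bonded directly to C4, an atom whose bonds change, on both sides of each reaction. That ring stands two bonds from O5 in the alcohol and in the aldehyde. C6 and N8 lie in the partner molecule, which does not contain it on either side. The oxazol-2-yl group is a five-membered ring whose attachment carbon lies between the ring oxygen and the ring nitrogen. The 3,5-difluorophenyl group is a six-membered carbon ring with a fluorine on each of the two positions meta to the attachment carbon.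

Only the medium changes; the reaction energies stay electronic and at B3LYP-D3(BJ)/def2-SVP; the same structures, those optimised in the gas phase, are used in both media; lower means more negative or less positive, and a lower member is named only where the two differ by more than 1.0 kcal/mol; both reaction energies are defined alike: the difference between the separate, relaxed molecules of the two sides, with the left-hand side subtracted.

The oxazol-2-yl member has a reaction energy of -7.8 kcal/mol in the gas phase, the 3,5-difluorophenyl member one of -11.6 kcal/mol; the 3,5-difluorophenyl member's reaction energy is the lower of the two, by 3.8 kcal/mol.

The reaction energies in a conductor-like polarizable continuum model of toluene are -8.0 kcal/mol (the oxazol-2-yl member) and -10.9 kcal/mol (the 3,5-difluorophenyl member); the difference comes to 2.9 kcal/mol, and the lower value belongs to the 3,5-difluorophenyl member.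

The difference, the 3,5-difluorophenyl member's reaction energy less the oxazol-2-yl member's, is what a formal exchange would cost or give: the 3,5-difluorophenyl member's reaction forwards together with the oxazol-2-yl member's backwards.

On going from the gas phase to the conductor-like model of toluene the reaction energy of the oxazol-2-yl member shifts by -0.2 kcal/mol, the one of the 3,5-difluorophenyl member by +0.7 kcal/mol: the difference goes from -3.8 kcal/mol to -2.9 kcal/mol, a change of 0.9 kcal/mol.

For 133 pairs from 123 reactions of the class, one reaction energy shifts by 0.3 kcal/mol and a pair's difference by 0.3 kcal/mol (median sizes); in eight pairs out of ten the difference changes by 0.5 kcal/mol at most; of 91 pairs with a lower member in the gas phase, that member is still the lower in the conductor-like model of toluene in 91, the other one in none, and the call is too close in none; this pair is part of that count.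

On a further pair from this class, take the difference in the conductor-like model of toluene to be its value in the gas phase: within 0.5 kcal/mol of that value eight times out of ten; the ranking is kept in 91 of 91 ranked pairs; in this class one reaction energy alone shifts no more than a difference changes: 0.3 kcal/mol against 0.3 kcal/mol in the median; what is measured is the change of medium, not the error of the continuum model.

This pair: a change of 0.9 kcal/mol in the difference, outside the 0.5 kcal/mol that covers eight pairs in ten; in the gas phase as in the conductor-like model of toluene, the lower reaction energy belongs to the 3,5-difluorophenyl member.

How often such an estimate holds was counted on some computed cases of the class; for further cases it may hold less often.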